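Which bonds have to be made and broken in `C[C:3]1=[C:8](F)[C@H:7]2CC[C@@H:2]1[C:4]2=[O:9]>>C[C:3]1=[CH:2]CC[CH:7]=[C:8]1F.[C-:4]#[O+:9]`, and what does the loss of C7-C4 and C2-C4 leave behind?

The step drawn here, read from left to right, is a cheletropic loss of carbon monoxide from a cyclic ketone to a diene.

Let us go through the drawing patiently, starting with the reactant, a bridged bicyclic ketone. Its six-membered carbon ring runs through C2, C3, C8, C7 and two methylene groups. The carbonyl carbon C4 links C2 and C7 as a one-atom bridge and carries a double bond to O9. C3 and C8 share the ring's double bond; C3 bears a methyl group and C8 a fluorine atom. C2 and C7 each bear one hydrogen atom.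

Two bonds break, C7-C4 and C2-C4, and no bond forms between atoms that were apart. C4 and O9 leave as carbon monoxide, drawn with a triple bond, a negative formal charge on C4 and a positive one on O9. The other product is the six-membered ring as a diene: C7-C8 rises to a double bond, C3-C2 rises to a double bond, and C8-C3 drops to a single bond.

Every barrier is taken from the reactant at its lowest located minimum; the barriers told here are electronic energies, all at B3LYP-D3(BJ)/def2-SVP; the structures are the gas-phase ones throughout, and a solvent model is laid on them in single-point calculations. This step's barrier stands at 34.0 kcal/mol in the gas phase and at 35.6 kcal/mol in a conductor-like polarizable continuum model of acetonitrile: the change of medium shifts the barrier by +1.6 kcal/mol. Looking at all 453 counted steps of this class, the shift of the barrier has +1.9 kcal/mol as its median and +1.0 kcal/mol to +2.4 kcal/mol as the span of eight in ten; this step belongs to those counted and lies within that span. For a further step that belongs to this class, the class's rule gives that step's barrier in the conductor-like model of acetonitrile as the one in the gas phase plus 1.9 kcal/mol, the margin being 0.9 kcal/mol, the farthest that the span runs from its median; the margin speaks of the shift alone and leaves open whether the continuum model is right. Taking this step as the case, 34.0 kcal/mol plus 1.9 kcal/mol is 35.9 kcal/mol; the barrier computed in the conductor-like model of acetonitrile is 35.6 kcal/mol, a distance of 0.3 kcal/mol, inside the margin; with nothing added the gap would be 1.6 kcal/mol.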